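`Br[C:3]([CH:8]=[CH2:5])=[CH2:1].N#CCOC(=O)[CH:2]=[CH2:4]`

Let us start with what stays the same. Both reactions use the dienophile `[CH2:4]=[CH:2]C(=O)OCC#N`, and in both the diene offers the carbon chain C1, C3, C8, C5 to the C4-C2 double bond. Two bonds form in each case, C5-C4 and C1-C2, and the product we draw holds a six-membered ring. C3-C1, C5-C8 and C4-C2 each drop to a single bond, and C8-C3 rises to a double bond.

Now the one thing we change. It is the group on C3: the bromo member starts from `[CH2:5]=[CH:8][C:3](=[CH2:1])Br`, with a bromine atom there, and the methyl member from `[CH2:5]=[CH:8][C:3](=[CH2:1])C`, with a methyl group there. C3 makes neither of the new bonds. It is a reacting atom all the same, and it stands directly next to C1, one end of the new bond C1-C2, while C8 lies between it and C5.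

So let us write our questions on the board. How high is the barrier with each group? Does the swap touch the new bond beside it, the remote one, or both? How evenly do the two bonds form? Where does each reaction end?

One convention for the energies: barriers are counted from the separated molecules; unless something else is named they are given in electronic energy, in the gas phase, at ωB97M-V/def2-TZVP//B3LYP-D3(BJ)/def2-SVP. Now the swap itself: from the methyl member to the bromo member the barrier in electronic energy above the separated molecules at ωB97M-V/def2-TZVP//B3LYP-D3(BJ)/def2-SVP in the gas phase goes up by 1.3 kcal/mol, from 14.6 kcal/mol to 15.9 kcal/mol.

Next we draw the two transition states and go through the new bonds one at a time. We begin with the bond that has an end beside the group: C1-C2 at the transition state of the bromo member, 2.44 Å, is shorter than that bond at the transition state of the methyl member, 2.49 Å. At the other end of the diene, C5 meets C4, and C5-C4 at the transition state of the methyl member, 2.06 Å, is shorter than that bond at the transition state of the bromo member, 2.11 Å.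

Let us now set the two bonds of each structure against one another: C1-C2 at the transition state of the bromo member, 2.44 Å, is longer than C5-C4, 2.11 Å, and C5-C4 at the transition state of the methyl member, 2.06 Å, is shorter than C1-C2, 2.49 Å.

To go beyond distances we turn to bond orders, and the bond orders are of Wiberg's kind, in the IAO basis, at B3LYP-D3(BJ)/def2-SVP. In the methyl structure we can ask which new bond has come further, and at the transition state of the methyl member, C1-C2 is less advanced than C5-C4.

How far have the two forming bonds come on average in each structure? The mean share of their change in bond order that the two forming bonds have made at the transition state of the methyl member, 35%, and that at the transition state of the bromo member, 35%, are about the same. And how evenly do they share the change? The synchronicity at the transition state of the bromo member, 0.77, is larger than that at the transition state of the methyl member, 0.70.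

Where on the path do these structures stand? In the calculation, the transition state is early in both members.

Then we follow each reaction down to its ring product, and the reaction energy in electronic energy between the separate, relaxed molecules of the two sides at ωB97M-V/def2-TZVP//B3LYP-D3(BJ)/def2-SVP in the gas phase for the methyl member, -47.7 kcal/mol, and that for the bromo member, -48.1 kcal/mol, are about the same.

One last look at the barriers: the barrier in electronic energy above the separated molecules at B3LYP-D3(BJ)/def2-SVP in the gas phase for the bromo member, 8.2 kcal/mol, is higher than that for the methyl member, 6.5 kcal/mol.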